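`N#Cc1cccc([C:2]2=[CH:3][CH2:1][CH2:6]2)c1>>N#Cc1cccc([C:2]([CH:3]=[CH2:1])=[CH2:6])c1`

`CC(C)(C)O[C:2]1=[CH:3][CH2:1][CH2:6]1>>CC(C)(C)O[C:2]([CH:3]=[CH2:1])=[CH2:6]`

One class holds both reactions shown: taken from left to right as drawn, either one is an electrocyclic ring opening of a cyclobutene.

The single change between the two reactions is the group on C2: a 3-cyanophenyl ring in the 3-cyanophenyl member, a tert-butoxy group in the tert-butoxy member. On the left-hand side of each reaction stands a substituted cyclobutene, a four-membered carbon ring. C2 and C3 carry its double bond, and C1 and C6 are its two methylene carbons. On the right-hand side of each stands an open-chain substituted butadiene, with C1 and C6 as its terminal methylene carbons. The same bonds change in both members. C1-C6 breaks and is gone from the right-hand side. C1-C3 rises to a double bond, and so does C2-C6. C3-C2 drops to a single bond. On both sides of each reaction the changed group stands directly on C2, an atom whose bonds change, and next to C3 and C6. The 3-cyanophenyl member joins it to C2 through a ring carbon, with the cyano group further off at the meta position of that ring. The tert-butoxy member joins it to C2 through oxygen.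

A difference of 1.0 kcal/mol or less is too close to call; above that, the lower reaction energy is the more negative or less positive one; one definition serves both members: right-hand side less left-hand side, taken between the reactant and the product, each at its lowest located minimum; neither the level nor the medium changes: each number is a reaction energy at B3LYP-D3(BJ)/def2-SVP in the gas phase; reactants and products keep the structures optimised at B3LYP-D3(BJ)/def2-SVP, where their harmonic frequencies are computed as well; each free energy is that of ideal gases at 1 atm and 298.15 K.

In electronic energy the 3-cyanophenyl member shows a reaction energy of -5.9 kcal/mol, the tert-butoxy member one of -6.7 kcal/mol, 0.8 kcal/mol from each other: no lower member is named.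

In free energy, -6.9 kcal/mol is computed as the reaction energy of the 3-cyanophenyl member, -8.1 kcal/mol as that of the tert-butoxy member, so that the tert-butoxy member lies 1.2 kcal/mol lower.

The difference, the tert-butoxy member's reaction energy less the 3-cyanophenyl member's, is what a formal exchange would cost or give: the tert-butoxy member's reaction forwards together with the 3-cyanophenyl member's backwards.

The shifts from electronic energy to free energy are -1.0 kcal/mol (the 3-cyanophenyl member) and -1.4 kcal/mol (the tert-butoxy member); the difference between the two changes by 0.4 kcal/mol, from -0.8 kcal/mol to -1.2 kcal/mol.

The count for this class covers 177 pairs built from 120 reactions: by size, reaction energies shift by 1.2 kcal/mol in the median and differences change by 0.4 kcal/mol; eight in ten differences change by no more than 0.7 kcal/mol; ranking is possible in electronic energy for 114 pairs: in free energy the ranking comes out the same in 108, opposite in none, too close to call in 6; this pair is one of the pairs counted for the class.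

On a further pair from this class, no correction is applied: the difference in electronic energy is taken over in free energy, and eight times out of ten that misses by 0.7 kcal/mol or less; in 108 of the 114 ranked pairs the lower member stays the same; a difference changes by 0.4 kcal/mol in the median, a reaction energy on its own shifts by 1.2 kcal/mol: at least twice as much; the 0.7 kcal/mol reflects how the differences scatter, not how accurate the harmonic treatment is.

In this pair the difference changes by 0.4 kcal/mol, within the rule's 0.7 kcal/mol; no ranking can be given in electronic energy; in free energy the tert-butoxy member is the lower.

How often such an estimate holds was counted on some computed cases of the class; for further cases it may hold less often.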